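Let us start with what is drawn on the board. The dipole `CC(=O)[N-:8][N+:4](C)=[CH2:3]` runs over three atoms: the methylene carbon C3, the cationic nitrogen N4 with its methyl group, and the anionic nitrogen N8, which carries an acetyl group. The alkyne `c1csc([C:5]#[CH:7])c1` has a thienyl ring on C5 and a hydrogen on C7. C3-C5 forms and N8-C7 forms, and the outcome is `CC(=O)[N:8]1[N:4](C)[CH2:3][C:5](c2cccs2)=[CH:7]1`, whose new ring has five members and keeps one carbon-carbon double bond.

What would one say with no computer at hand? The forecaster reasoned that the acetyl group should make the dipole a weaker nucleophile. It reasoned that an alkyne should be harder to distort than an alkene, and it expected this to cost something. The forecaster judged the dipole to be intrinsically reactive, with distortion expected to come cheaply. For the reaction energy, the forecaster argued that two strong sigma bonds would replace one pi bond of the alkyne and the delocalised pi system of the dipole. It expected the vanishing charge separation to help further, while lost conjugation to the acetyl group was expected to take some of it back.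

Now we need a convention: the level is ωB97M-V/def2-TZVP//B3LYP-D3(BJ)/def2-SVP in the gas phase and the energies are given in electronic energy, unless something else is named; a barrier is counted from the separated molecules. For the climb the calculation gives a 13.0 kcal/mol barrier in electronic energy above the separated molecules at ωB97M-V/def2-TZVP//B3LYP-D3(BJ)/def2-SVP in the gas phase. On that height: the blind forecast of 15.0 kcal/mol for the barrier in electronic energy above the separated molecules at ωB97M-V/def2-TZVP//B3LYP-D3(BJ)/def2-SVP in the gas phase was 2.0 kcal/mol too high, which counts as a hit. Across the whole step we find a reaction energy of -64.6 kcal/mol in electronic energy between the separate, relaxed molecules of the two sides at ωB97M-V/def2-TZVP//B3LYP-D3(BJ)/def2-SVP in the gas phase. The blind forecast of -52.0 kcal/mol for the reaction energy in electronic energy between the separate, relaxed molecules of the two sides at ωB97M-V/def2-TZVP//B3LYP-D3(BJ)/def2-SVP in the gas phase was 12.6 kcal/mol too high.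

The same saddle point carries other numbers, so we walk through the kinds of energy. With the vibrations' lowest level included, going from electronic energy to electronic energy with zero-point energy at B3LYP-D3(BJ)/def2-SVP in the gas phase moves the barrier, counted from the separated molecules, by 0.9 kcal/mol, which counts as about the same. One rung on, going from electronic energy to enthalpy at B3LYP-D3(BJ)/def2-SVP in the gas phase moves the barrier, counted from the separated molecules, by 0.6 kcal/mol, which counts as about the same. The next kind on our board is a 26.0 kcal/mol barrier in free energy (harmonic, 1 atm) above the separated molecules at ωB97M-V/def2-TZVP//B3LYP-D3(BJ)/def2-SVP in the gas phase. The treatment of low modes after Grimme places each vibration's entropy between that of a harmonic oscillator and that of a free rotor, closer to the rotor the softer the vibration, while zero-point energy and enthalpy stay harmonic. With it we write a 27.2 kcal/mol barrier in free energy (low modes after Grimme, 1 atm) above the separated molecules at ωB97M-V/def2-TZVP//B3LYP-D3(BJ)/def2-SVP in the gas phase. Changing the standard state as well leaves us with a 25.3 kcal/mol barrier in free energy (low modes after Grimme, 1 M) above the separated molecules at ωB97M-V/def2-TZVP//B3LYP-D3(BJ)/def2-SVP in the gas phase.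

From where do we count? The two partners also form a complex, and from that zero we have a 14.3 kcal/mol barrier in electronic energy above the complex of the two partners at ωB97M-V/def2-TZVP//B3LYP-D3(BJ)/def2-SVP in the gas phase. The corresponding entry with softened low modes is a 16.7 kcal/mol barrier in free energy (low modes after Grimme, 1 atm) above the complex of the two partners at ωB97M-V/def2-TZVP//B3LYP-D3(BJ)/def2-SVP in the gas phase.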